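As drawn, `[CH:9]#[N+:6][NH-:2]` is a chain of three heavy atoms: a terminal carbon C9 that carries one hydrogen, a central nitrogen N6 with a formal positive charge, and a terminal nitrogen N2 that carries one hydrogen and a formal negative charge. Its partner `C/[CH:7]=[CH:3]/[N+](=O)[O-]` is an alkene whose carbon C7 bears a methyl group and whose carbon C3 bears the nitro group, the two substituents on opposite sides of the double bond. The product `C[C@H:7]1[NH:2][N:6]=[CH:9][C@@H:3]1[N+](=O)[O-]` is a five-membered ring in which methyl and nitro groups sit on neighbouring ring carbons.

Reading from one side of the equation to the other, two bonds form: C9-C3 closes at the nitro-bearing carbon, and N2-C7 closes at the methyl-bearing carbon. The alkene bond C3-C7 drops to a single bond, and the C9-N6 triple bond drops to a double bond. At the saddle point the reacting atoms form a ring of five atoms. The saddle point and the minima on both sides of it were optimised at B3LYP-D3(BJ)/def2-SVP in the gas phase; each further level enters as a single point on those structures.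

How high does the saddle point lie above the two molecules, and how does that number depend on the level at which it is evaluated? A word on conventions comes before any number: energies are given in electronic energy at B3LYP-D3(BJ)/def2-SVP in the gas phase, unless something else is named, and a barrier is counted from the separated molecules. The optimisation level itself gives a 0.7 kcal/mol barrier in electronic energy above the separated molecules at B3LYP-D3(BJ)/def2-SVP in the gas phase. Beside it stands a reaction energy in electronic energy between the separate, relaxed molecules of the two sides at B3LYP-D3(BJ)/def2-SVP in the gas phase that comes to -61.8 kcal/mol.

What does the same saddle point give elsewhere? One single-point evaluation yields a 6.3 kcal/mol barrier in electronic energy above the separated molecules at B3LYP/6-31G(d)//B3LYP-D3(BJ)/def2-SVP in the gas phase, together with a reaction energy in electronic energy between the separate, relaxed molecules of the two sides at B3LYP/6-31G(d)//B3LYP-D3(BJ)/def2-SVP in the gas phase that comes to -56.8 kcal/mol. As for the shift, set against B3LYP-D3(BJ)/def2-SVP, B3LYP/6-31G(d)//B3LYP-D3(BJ)/def2-SVP raises the barrier, counted from the separated molecules, by 5.6 kcal/mol, both in electronic energy in the gas phase. The remaining evaluation yields a 1.7 kcal/mol barrier in electronic energy above the separated molecules at M06-2X/6-311+G(d,p)//B3LYP-D3(BJ)/def2-SVP in the gas phase. Its companion for the whole step is a reaction energy in electronic energy between the separate, relaxed molecules of the two sides at M06-2X/6-311+G(d,p)//B3LYP-D3(BJ)/def2-SVP in the gas phase that comes to -66.4 kcal/mol.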